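Start with what sits on the reacting atoms in the drawing: `O=[C:9]=[CH2:7].C[C:3]#[C:6]c1ccco1>>C[C:3]1=[C:6](c2ccco2)[C:9](=O)[CH2:7]1`. The step drawn here, read from left to right, is a [2+2] cycloaddition of a ketene with an alkyne to a cyclobutenone. The ketene `[CH2:7]=[C:9]=O` is a chain of three heavy atoms: oxygen, C9, C7. C9 carries the oxygen and has no hydrogen, and C7 is a methylene end with two hydrogens. C7-C9 is a double bond in the ketene. The alkyne `C[C:3]#[C:6]c1ccco1` is internal, with a methyl group on C3 and a furan ring on C6. The furan is attached through the ring carbon next to its oxygen. Neither alkyne carbon bears a hydrogen. Two bonds form: C7-C3 joins the methylene end to the methyl-bearing carbon, and C9-C6 joins the carbon that carries the oxygen to the furan-bearing carbon. C7-C9 drops to a single bond. C6-C3, a triple bond in the alkyne, is a double bond in the product `C[C:3]1=[C:6](c2ccco2)[C:9](=O)[CH2:7]1`. The new ring of the product has four atoms, in the order C3, C6, C9, C7, with C9 as its ketone carbon. No structure was relaxed in a solvent model: each such model acts on the gas-phase geometries as they are; the zero of every barrier is the separated molecules; every barrier here is an electronic energy at B3LYP-D3(BJ)/def2-SVP. For this step a barrier of 21.9 kcal/mol in the gas phase stands beside one of 19.8 kcal/mol in a conductor-like polarizable continuum model of acetonitrile, and the shift is -2.1 kcal/mol. With 80 steps of this class counted, the same change of medium shifts the barrier by -1.7 kcal/mol in the median, and by -3.2 kcal/mol to -0.4 kcal/mol in eight of ten; this step is one of the counted; it lies within that span. For a further step that belongs to this class, the barrier in the gas phase less 1.7 kcal/mol serves as the estimate of the one in the conductor-like model of acetonitrile, the margin being 1.5 kcal/mol (so far does the span reach from its median); what the margin covers is the shift's spread among the counted steps, not a model's error; the margin of this class is larger than half of its median shift (1.5 kcal/mol against 1.7 kcal/mol): in eight of ten counted steps the barrier shifts the same way, by -3.2 kcal/mol at one end and -0.4 kcal/mol at the other. With this step's own numbers the rule reads 21.9 kcal/mol less 1.7 kcal/mol, or 20.2 kcal/mol; in the conductor-like model of acetonitrile the calculation finds 19.8 kcal/mol, a distance of 0.4 kcal/mol, inside the margin; had nothing been taken off, 2.1 kcal/mol would lie between the two.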